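`[CH3:4][OH:5].COC[C:6](c1ccc(F)cc1)=[O:9]`

The carbonyl carbon C6 of `COC[C:6](c1ccc(F)cc1)=[O:9]` carries two groups besides O9: a methoxymethyl group and a phenyl ring with a fluorine in the para position. In the other molecule, `[CH3:4][OH:5]`, the methyl carbon C4 bears three hydrogens, one of them H4, and the oxygen O5 bears H5. The step as drawn reads `[CH3:4][OH:5].COC[C:6](c1ccc(F)cc1)=[O:9]>>[CH2:4]=[O:5].COC[C@H:6](c1ccc(F)cc1)[OH:9]`.

The step drawn here, read from left to right, is an uncatalysed transfer of two hydrogens from an alcohol to a carbonyl group.

The labels show what must change. H4 moves from carbon to carbon: H4-C4 breaks and H4-C6 forms. H5 moves from oxygen to oxygen: O5-H5 breaks and H5-O9 forms. Two bonds form and two break. C4-O5 rises to a double bond, which gives `[CH2:4]=[O:5]`, and C6-O9 drops to a single bond, which leaves C6 in `COC[C@@H:6]([OH:9])c1ccc(F)cc1` with H4 and O9 attached and the former H5 on O9.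

The saddle point and the minima on both sides were optimised at B3LYP-D3(BJ)/def2-SVP in the gas phase, and every other level here is a single point on those geometries. How high is the barrier of this step, and how far does that number differ from level to level? What energy separates the two sides of the reaction? Barriers are counted from the separated molecules; unless something else is named they are given in electronic energy, in the gas phase, at B3LYP-D3(BJ)/def2-SVP.

The shifts come before the barriers, and the dispersion term opens them. At B3LYP-D3(BJ)/def2-SVP, in electronic energy, the D3(BJ) dispersion term lowers the barrier, counted from the separated molecules, by 4.0 kcal/mol. The next level is a change of basis set alone. Here, in electronic energy in the gas phase, the change from B3LYP-D3(BJ)/def2-SVP to B3LYP-D3(BJ)/6-31G(d)//B3LYP-D3(BJ)/def2-SVP raises the barrier, counted from the separated molecules, by 4.3 kcal/mol. Another level keeps that basis set and brings in another functional. For this one, in electronic energy in the gas phase, the change from B3LYP-D3(BJ)/def2-SVP to M06-2X/6-31G(d)//B3LYP-D3(BJ)/def2-SVP raises the barrier, counted from the separated molecules, by 7.2 kcal/mol. The remaining level has a third functional and a third basis set. With it, in electronic energy in the gas phase, the change from B3LYP-D3(BJ)/def2-SVP to ωB97X-D/6-311+G(d,p)//B3LYP-D3(BJ)/def2-SVP raises the barrier, counted from the separated molecules, by 8.2 kcal/mol.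

Now the barriers themselves, level by level. For this saddle point, with the saddle point and the minima on both sides kept as optimised at B3LYP-D3(BJ)/def2-SVP, the barrier in electronic energy above the separated molecules in the gas phase comes to 22.9 kcal/mol at B3LYP-D3(BJ)/def2-SVP, 26.9 kcal/mol at B3LYP/def2-SVP, 27.2 kcal/mol at B3LYP-D3(BJ)/6-31G(d), 30.1 kcal/mol at M06-2X/6-31G(d) and 31.1 kcal/mol at ωB97X-D/6-311+G(d,p).

The reaction energies of the step as drawn take the same order of levels. At the level of the optimisation, the calculation arrives at a 9.0 kcal/mol reaction energy in electronic energy between the separate, relaxed molecules of the two sides at B3LYP-D3(BJ)/def2-SVP in the gas phase. Beside it stands a 9.1 kcal/mol reaction energy in electronic energy between the separate, relaxed molecules of the two sides at B3LYP/def2-SVP//B3LYP-D3(BJ)/def2-SVP in the gas phase. The change of basis set brings a 10.3 kcal/mol reaction energy in electronic energy between the separate, relaxed molecules of the two sides at B3LYP-D3(BJ)/6-31G(d)//B3LYP-D3(BJ)/def2-SVP in the gas phase. The two remaining levels give an 8.6 kcal/mol reaction energy in electronic energy between the separate, relaxed molecules of the two sides at M06-2X/6-31G(d)//B3LYP-D3(BJ)/def2-SVP in the gas phase and an 8.5 kcal/mol reaction energy in electronic energy between the separate, relaxed molecules of the two sides at ωB97X-D/6-311+G(d,p)//B3LYP-D3(BJ)/def2-SVP in the gas phase.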